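Student's question: when `C[C@H]1C(=O)C=C1c1ncco1` opens, does the ring give the Z-alkene or the E-alkene?

Let us begin with what the drawing shows, and with labels on the atoms: `C[C@H:7]1[C:8](=O)[CH:5]=[C:9]1c1ncco1`. The ring in this molecule has four atoms. C8 carries the carbonyl oxygen. C7, its neighbour, carries the methyl group and one hydrogen. C9 carries the oxazole ring, and C5, with one hydrogen, sits between C8 and C9, joined to C9 by the ring double bond.

Now let us write the opening out in full, as drawn for the Z-alkene path: `C[C@H:7]1[C:8](=O)[CH:5]=[C:9]1c1ncco1>>C/[CH:7]=[C:9](\c1ncco1)[CH:5]=[C:8]=O`. One term will help with what comes next: by bond order is meant the Wiberg bond order in the IAO basis, at B3LYP-D3(BJ)/def2-SVP. C8-C7 breaks, and it is the one bond drawn as broken. C5-C9 drops to a single bond, C9-C7 rises to a double bond, and C8-C5 rises to a double bond, which leaves C8 as the central carbon of a ketene.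

Here is the fork. The E-alkene path is drawn from `C[C@@H:7]1[C:8](=O)[CH:5]=[C:9]1c1ncco1`, which differs from the drawing above only in the stereo mark at C7 (the two are mirror images, and either enantiomer can take either path), and it breaks the same bond. Its product is `C/[CH:7]=[C:9](\[CH:5]=[C:8]=O)c1ncco1`, while the Z-alkene path ends at `C/[CH:7]=[C:9](/[CH:5]=[C:8]=O)c1ncco1`. The two products carry their groups in opposite arrangements around the C9-C7 double bond.

That leaves us three questions. How far has C8-C7 stretched at each transition state? How high is each barrier? And what do the two transition states show when we set them next to each other?

Take the Z-alkene path. Its optimised saddle point has a C8-C7 distance of 2.10 Å at the Z-alkene transition state. Now turn to the E-alkene path, whose saddle point shows a C8-C7 distance of 2.12 Å at the E-alkene transition state. As for the position along each path, the transition state is central in both paths.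

Next come the energies, and one convention covers them: energies are given in electronic energy at ωB97M-V/def2-TZVP//B3LYP-D3(BJ)/def2-SVP in the gas phase, unless something else is named, and a barrier is counted from the reactant at its lowest located minimum. With that in place, we can give both barriers: from the Z-alkene path to the E-alkene path the barrier in electronic energy above the reactant at its lowest located minimum at ωB97M-V/def2-TZVP//B3LYP-D3(BJ)/def2-SVP in the gas phase goes up by 3.7 kcal/mol, from 28.6 kcal/mol to 32.3 kcal/mol. Put as a verdict, the Z-alkene path is favoured over the E-alkene path, of the paths computed.

Does the breaking bond tell the two saddle points apart? C8-C7 at the Z-alkene transition state, 2.10 Å, and that bond at the E-alkene transition state, 2.12 Å, are about the same.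

Now let us look at the two ends of each path, reactant and product. In the calculation, the reaction energy in electronic energy between the reactant and the product, each at its lowest located minimum at ωB97M-V/def2-TZVP//B3LYP-D3(BJ)/def2-SVP in the gas phase on the Z-alkene path, 0.6 kcal/mol, is higher than that on the E-alkene path, -1.4 kcal/mol.

Finally, you can compare the barriers at the geometry's own level: the barrier in electronic energy above the reactant at its lowest located minimum at B3LYP-D3(BJ)/def2-SVP in the gas phase on the Z-alkene path, 25.3 kcal/mol, is lower than that on the E-alkene path, 29.3 kcal/mol.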